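The 2-fluorophenyl member is `C[N+:8]([B-:5](F)(F)[CH2:9][C:7](c1ccccc1F)=[CH2:2])=[CH2:1]>>C[N:8]([B:5](F)F)[CH2:1][CH2:2][C:7](c1ccccc1F)=[CH2:9]`, and the 2-furyl member is `C[N+:8]([B-:5](F)(F)[CH2:9][C:7](c1ccco1)=[CH2:2])=[CH2:1]>>C[N:8]([B:5](F)F)[CH2:1][CH2:2][C:7](c1ccco1)=[CH2:9]`. Each of the two reactions drawn here, read from left to right, is a transfer of the allyl group from boron to the imine carbon within the adduct of an allylborane with an imine, over a ring of six, giving an aminoborane.

The two reactants differ at one position, C7: the 2-fluorophenyl member carries there a benzene ring with a fluorine on the ring carbon next to the point of attachment, and the 2-furyl member carries a five-membered ring with one oxygen, attached through the ring carbon next to that oxygen. The rest of the drawing is common to both members. In each reactant, N8 bears a methyl group, a double bond to the methylene carbon C1 and a bond to B5, and it carries the positive formal charge. B5 bears two fluorines and the methylene carbon C9, and it carries the negative formal charge. C9 is joined to C7, which has a double bond to the terminal methylene carbon C2. Read around the ring, the reacting atoms run C1, C2, C7, C9, B5, N8. In the same step C2-C1 forms and C9-B5 breaks. C2-C7 drops to a single bond, C7-C9 rises to a double bond, and N8-C1 drops to a single bond. C7 is no end of the bond that forms or of the bond that breaks; it is bonded to C2 and to C9, which are. Each product has no formal charges: N8 bears the methyl group, B5 with its two fluorines, and the chain C1, C2, C7, where C9 is now a terminal methylene on C7.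

Either member's barrier starts from the reactant at its lowest located minimum; no structure is optimised anew for the other kind of energy: geometries and harmonic frequencies are those of B3LYP-D3(BJ)/def2-SVP; every barrier below is computed at B3LYP-D3(BJ)/def2-SVP in the gas phase; no lower barrier is named where the two lie within 1.0 kcal/mol; 298.15 K and 1 atm, ideal gas, are the conditions of the free energies. For the 2-fluorophenyl member the barrier in electronic energy is 4.8 kcal/mol, for the 2-furyl member it is 3.3 kcal/mol: the 2-furyl member has the lower barrier, by 1.5 kcal/mol. The 2-fluorophenyl member comes to a barrier of 6.3 kcal/mol in free energy, the 2-furyl member to one of 4.9 kcal/mol; between the two lies a gap of 1.4 kcal/mol, the 2-furyl member being the lower. From electronic energy to free energy the 2-fluorophenyl member's barrier moves by +1.5 kcal/mol and the 2-furyl member's by +1.6 kcal/mol; the gap, the 2-furyl member's barrier less the 2-fluorophenyl member's, goes from -1.5 kcal/mol to -1.4 kcal/mol: a move of 0.1 kcal/mol. With 182 pairs of 134 reactions of this class counted, 1.6 kcal/mol is the median size of a barrier's move and 0.3 kcal/mol that of a gap's; eight of ten gaps move by 0.6 kcal/mol or less; 117 of the pairs have a gap that is called in electronic energy: in free energy the order is kept in 106 of these, turned round in none and too close to call in 11; this pair is among those counted. Turning to a further pair of the class, carry the gap over from electronic energy to free energy unchanged and allow 0.6 kcal/mol, which covers eight cases of ten; a single barrier is another matter: its median move, 1.6 kcal/mol, is at least twice the gap's, 0.3 kcal/mol; these numbers leave aside how near the harmonic treatment comes to the truth. Here the gap moves by 0.1 kcal/mol, which is within the allowance of 0.6 kcal/mol; the 2-furyl member has the lower barrier in electronic energy and in free energy alike: the order holds.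

How often such an estimate holds was counted on some computed cases of the class; for further cases it may hold less often.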